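`C[O:7][C:5](=O)/[N:6]=[CH:2]/O`

Start with the drawing: C5 is a carbonyl carbon with O7 of the methoxy group and N6 as its other neighbours, and C2, the second neighbour of N6, carries a hydroxy group and one hydrogen: `C[O:7][C:5](=O)/[N:6]=[CH:2]/O>>C[O:7][CH:2](O)[N:6]=[C:5]=O`. In this step a carbon-oxygen bond forms, a carbon-oxygen bond breaks, a carbon-nitrogen single bond becomes a double bond and a carbon-nitrogen double bond becomes a single bond; the steps of its class, steps that start from one molecule, taken from a public data set and computed anew, all share this pattern of bonds between the same elements. The sorting looks at the changing bonds and at which of them share an atom, at nothing beyond in the molecule; the members hold up to 9 non-hydrogen atoms. Read as a chain, the reactant runs from the methyl group through O7, C5, N6 and C2 to the hydroxy group, with no ring anywhere in it. N6 carries no hydrogen: its two neighbours are C5, by a single bond, and C2, by a double bond. O7 is the atom that changes partners. The new bond C2-O7 forms at the carbon bearing the hydroxy group, and O7-C5 breaks at the carbonyl carbon. C2-N6 drops to a single bond, and N6-C5 rises to a double bond. At the saddle point C2, N6, C5 and O7 make up a ring of four atoms. In the product, `C[O:7][CH:2](O)[N:6]=[C:5]=O`, C2 bears the methoxy group, the hydroxy group, one hydrogen and N6, and C5 is the centre of an isocyanate group, with double bonds to N6 and to its oxygen. B3LYP-D3(BJ)/def2-SVP, gas phase, for energies, geometries and harmonic frequencies alike; in this class one molecule passes through the saddle point, and both barriers count from the minimum at the reactant end of the path. To the electronic barrier is added the change in zero-point energy, the energy that a molecule's vibrations keep even at absolute zero. The electronic barrier of this step, 39.9 kcal/mol, becomes 38.7 kcal/mol with zero-point energy: the correction amounts to -1.2 kcal/mol. Four in five of 66 counted steps of the class show a correction from -2.8 kcal/mol to -1.3 kcal/mol, median -2.2 kcal/mol; this step's correction lies over that range. On a further step of the class take 2.2 kcal/mol off the electronic barrier and keep a margin of 0.9 kcal/mol: that held in at least four of five counted steps. Applied here the rule yields 37.7 kcal/mol, the calculation 38.7 kcal/mol; that leaves 1.0 kcal/mol, which is outside the margin.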